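`N#CC[CH:5]=[CH2:7].Clc1ccc([C:9](=[O:1])[O:2][OH:10])cc1>>N#CC[C@H:5]1[CH2:7][O:10]1.Clc1ccc([C:9]([OH:1])=[O:2])cc1`

`N#CC[CH:5]=[CH2:7].Fc1c(F)c(F)c([C:9](=[O:1])[O:2][OH:10])c(F)c1F>>N#CC[C@@H:5]1[CH2:7][O:10]1.Fc1c(F)c(F)c([C:9]([OH:1])=[O:2])c(F)c1F`

As drawn, from left to right, either reaction is an epoxidation of an alkene by a peracid (the Prilezhaev reaction).

What stays the same in the 4-chlorophenyl member and the pentafluorophenyl member is the alkene and the reacting unit of the peracid. The alkene is a terminal one: C7 is its methylene end, and C5 carries a methylene group that bears the cyano group. In the peracid, C9 holds the carbonyl oxygen O1 and the peroxy oxygen O2, and O2 is joined to O10, which carries H10. In both reactions C7-O10 and C5-O10 form, O10-O2 breaks, O10-H10 breaks and H10-O1 forms. C7-C5 drops to a single bond, C9-O1 drops to a single bond, and O2-C9 rises to a double bond. The one change from member to member is the aryl group on C9. In the 4-chlorophenyl member that ring has a single chlorine, at the position opposite the ring carbon joined to C9; in the pentafluorophenyl member each of the five remaining ring carbons bears a fluorine. The ring is attached to C9, an atom that forms and breaks no bond as drawn, and C9 stands next to O1 and O2, each of which gains or loses a bond. The products are an epoxide, a three-membered ring of two carbons and one oxygen with the cyanomethyl group on it, and the carboxylic acid that keeps its member's aryl group. The members' epoxides are drawn as mirror images, but each reaction gives both enantiomers.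

The numbers compared are electronic energies at B3LYP-D3(BJ)/def2-SVP; for either member a barrier is the height above the separated molecules; which barrier is the lower is said only for gaps over 1.0 kcal/mol; both media use one set of geometries, optimised in the gas phase.

In the gas phase one finds a barrier of 14.9 kcal/mol for the 4-chlorophenyl member and of 13.4 kcal/mol for the pentafluorophenyl member, a gap of 1.5 kcal/mol with the pentafluorophenyl member as the lower.

In a conductor-like polarizable continuum model of toluene the barrier is 14.0 kcal/mol for the 4-chlorophenyl member and 12.4 kcal/mol for the pentafluorophenyl member; between the two lies a gap of 1.6 kcal/mol, the pentafluorophenyl member being the lower.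

From the gas phase to the conductor-like model of toluene the 4-chlorophenyl member's barrier moves by -0.9 kcal/mol and the pentafluorophenyl member's by -1.0 kcal/mol; with its sign, as the pentafluorophenyl member's barrier less the 4-chlorophenyl member's, the gap reads -1.5 kcal/mol and then -1.6 kcal/mol: a move of 0.1 kcal/mol.

With 549 pairs of 402 reactions of this class counted, the same change of medium moves a barrier by 0.8 kcal/mol in the median and a pair's gap by 0.3 kcal/mol, sizes without sign; eight of ten gaps move by 0.7 kcal/mol or less; of the 388 pairs whose gap is called in the gas phase, the order in the conductor-like model of toluene is the same in 357, the reverse in none and too close to call in 31; the count takes in this pair too.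

When a further pair of the class is taken up, what the gap is in the gas phase serves as the estimate in the conductor-like model of toluene, and eight of ten stay within 0.7 kcal/mol of that; against a gap's 0.3 kcal/mol, a barrier's own median move is 0.8 kcal/mol: twice as much or more; the 0.7 kcal/mol comes from the spread of the gaps' moves and says nothing of the error of the continuum model.

With 0.1 kcal/mol, the move of this pair's gap lies within the allowance of 0.7 kcal/mol; the order of the two holds, with the pentafluorophenyl member the lower in the gas phase as in the conductor-like model of toluene.

How often such an estimate holds was counted on some computed cases of the class; for further cases it may hold less often.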